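Notes to self: formic acid, `[O:7]=[CH:4]O`, meets a cyclopropane that carries an amino group, `C[N:1](C)[CH:6]1C[CH2:2]1`. Start with what sits where. Ring carbon C6 carries the dimethylamino group through N1. Next to it in the three-membered ring sits C2, which carries H2, and the third ring atom is an unlabelled methylene. On the acid side, C4 is the carbonyl carbon, O7 is its carbonyl oxygen, and a hydroxyl group stands on the same carbon. That hydroxyl group and the two methyl groups on N1 are on no list of changing bonds.

Read off the drawing, N1 has to move from C6 to C4, and H2 has to move from C2 to O7. So C4-N1 forms, O7-H2 forms, C2-H2 breaks and N1-C6 breaks. C4-O7 drops to a single bond and C2-C6 rises to a double bond. The products are `C[N:1](C)[CH:4](O)[OH:7]`, with the dimethylamino group and two hydroxyl groups on C4, and cyclopropene, `[CH:6]1=[CH:2]C1`. At the transition state, N1, C4, O7, H2, C2 and C6 form a ring of six atoms.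

From these structures alone, the forecaster judged the step very costly. It reasoned that the nitrogen would be a poor leaving group at C6. It argued that C2-H2 would have no acidifying group beside it. The forecaster inferred a figure for the barrier from these points. The forecaster reasoned that the step would be strongly endothermic, so the transition state should be late. The forecaster pictured N1-C6 stretching at the outset, with the nitrogen lone pair beginning to engage C4. It thought that C2-H2 would weaken once C6 took on carbanion-like character, a mistaken premise, since a nitrogen that departed first would leave C6 cation-like. It concluded that C2-H2 would break before O7-H2 formed. It expected a path in two stages.

Now the path itself. What follows is electronic energy at B3LYP-D3(BJ)/def2-SVP in the gas phase wherever nothing else is named, with each barrier counted from the complex of the two partners. By bond order is meant the Wiberg bond order in the IAO basis, by charge the IAO charge.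

What to watch on the way up is the gap between N1 and C4, and where H2 stands between C2 and O7, with the two bonds that must break alongside. 26% into the stretch of the path in which the bonds change, the electronic energy at B3LYP-D3(BJ)/def2-SVP in the gas phase stands at 18.9 kcal/mol above the complex of the two partners; C4-N1 is 1.86 Å long (bond order 0.41), O7-H2 is 1.90 Å long (0.04), C2-H2 is 1.09 Å long (0.90), N1-C6 is 1.48 Å long (0.96).

Where does the transition state lie? The transition state lies at 69% of the stretch of the path in which the bonds change. Position: the blind forecast that the transition state would be late holds: judged by how far the bond changes have come, the transition state is late.

How high is that saddle point? The calculation gives a 64.3 kcal/mol barrier in electronic energy above the complex of the two partners at B3LYP-D3(BJ)/def2-SVP in the gas phase. Beside it stands a 65.7 kcal/mol barrier in electronic energy above the complex of the two partners at ωB97M-V/def2-TZVP//B3LYP-D3(BJ)/def2-SVP in the gas phase. The blind forecast of 62.0 kcal/mol for the barrier in electronic energy above the complex of the two partners at B3LYP-D3(BJ)/def2-SVP in the gas phase lies 2.3 kcal/mol under the calculated value.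

Next, the bonds compared at the saddle point, starting with the two bonds at nitrogen. At the transition state, N1-C6 is less advanced than C4-N1. Then the two bonds at the moving hydrogen, each set against N1-C6. At the transition state, O7-H2 is further along than N1-C6, and at the transition state, C2-H2 is further along than N1-C6.

What about the sequence along the whole stretch? Nitrogen's two bonds come up for a look here. Along the path C4-N1 changes before N1-C6. In figures, C4-N1 reaches half of its change at 33% of the stretch of the path in which the bonds change, and N1-C6 reaches half of its change at 65% of that stretch. The forecaster's picture of N1-C6 stretching at the outset does not hold.

And the hydrogen? C2-H2 reaches half of its change at 56% of that stretch, and O7-H2 reaches half of its change at 56% of that stretch. For this pair of bonds, the blind forecast that C2-H2 would change before O7-H2 along the path does not hold: along the path C2-H2 and O7-H2 change together. The forecast that the path would run in two stages does not hold: the path has a single stage.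

Past the saddle point, the same four bonds deserve a second look. 74% into the stretch of the path in which the bonds change, the electronic energy at B3LYP-D3(BJ)/def2-SVP in the gas phase stands at 64.0 kcal/mol above the complex of the two partners; C4-N1 is 1.49 Å long (bond order 0.90), O7-H2 is 1.02 Å long (0.70), C2-H2 is 1.78 Å long (0.15), N1-C6 is 2.03 Å long (0.35).

The point at 74% of that stretch is not the path's end: its energy stands 12.5 kcal/mol above the minimum at the product end of the path. The calculation finds a reaction energy in electronic energy between the minima at the two ends of the path at B3LYP-D3(BJ)/def2-SVP in the gas phase that comes to 51.5 kcal/mol.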